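`COC(=O)[N-:5][N+:6](C)=[CH2:2].Br[C:9]#[CH:7]`

Which bonds have to be made and broken in this step: C2-C7, N5-C9, C2-N6, C7-C9? Take the reaction as drawn and you can read them off: `COC(=O)[N-:5][N+:6](C)=[CH2:2].Br[C:9]#[CH:7]>>COC(=O)[N:5]1[N:6](C)[CH2:2][CH:7]=[C:9]1Br`.

As drawn, from left to right, this step is a 1,3-dipolar cycloaddition of an azomethine imine to an alkyne.

What do you have on the left? One molecule is `COC(=O)[N-:5][N+:6](C)=[CH2:2]`, and three of its atoms in a row matter here: C2, N6 and N5. C2 is a methylene end, joined to N6 by a double bond. N6 carries a methyl group and a formal positive charge. N5 is singly bonded to N6, and it carries a formal negative charge and a methoxycarbonyl group. The other molecule is `Br[C:9]#[CH:7]`, bromoacetylene. Its two carbons are joined by a triple bond: C7 bears one hydrogen and C9 bears the bromine.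

Now, what has to happen between them? You need two new bonds. C2-C7 forms between the methylene end and the carbon that bears the hydrogen. N5-C9 forms between the negatively charged nitrogen and the carbon that bears the bromine.

Does any bond break outright? None does; two bonds change their order. C2-N6 drops to a single bond. C7-C9 is a triple bond on the left and a double bond on the right. The bond between the two nitrogens stays in place, and each substituent stays on its atom.

And what is new on the right? Look at `COC(=O)[N:5]1[N:6](C)[CH2:2][CH:7]=[C:9]1Br`: it holds a five-membered ring of N5, N6, C2, C7 and C9, and both formal charges are gone. C9 now bears the bromine and N5 on its single bonds, and C2 now bears C7.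

Both barriers count from the separated molecules, at B3LYP-D3(BJ)/def2-SVP, with geometries and harmonic frequencies of that level, as ideal gases at 298.15 K and 1 atm each; in this class two molecules meet at the saddle point.

From electronic to Gibbs free energy a barrier adds three changes: zero-point energy, thermal enthalpy, and entropy times minus the temperature.

A correction of +11.7 kcal/mol leads from 5.1 kcal/mol in electronic energy to 16.8 kcal/mol in free energy.

The entropy term alone comes to +11.5 kcal/mol: at the saddle point two molecules move as one unit, and free motion has turned into vibration.

In the 54 reactions counted for this class the median correction is +13.2 kcal/mol, four in five from +11.7 kcal/mol to +15.0 kcal/mol; here it lies at the lower end of that range.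

For a further reaction of the class: its electronic barrier plus 13.2 kcal/mol, margin 1.8 kcal/mol: enough in at least four of five counted reactions.

Here: 5.1 kcal/mol plus 13.2 kcal/mol makes 18.3 kcal/mol, against 16.8 kcal/mol computed: 1.5 kcal/mol apart, inside the margin.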